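`O=[N+]([O-])c1ccc([C:6]2=[CH:3][C:9](=O)[C@H:8]2F)cc1`

I start with the groups on the ring. C6 carries the para-nitrophenyl group. C3 next to it has one hydrogen. C9 is the carbonyl carbon. C8 sits beside C9 and carries the fluorine and one hydrogen. The ring has four atoms: C6, C3, C9 and C8.

Here is the step as drawn: `O=[N+]([O-])c1ccc([C:6]2=[CH:3][C:9](=O)[C@H:8]2F)cc1>>O=[N+]([O-])c1ccc(/[C:6]([CH:3]=[C:9]=O)=[CH:8]\F)cc1`.

I read the changes off the two sides. C9-C8 breaks. C3-C6 drops to a single bond. C6-C8 rises to a double bond. C9-C3 rises to a double bond, and C9 ends as the central carbon of the ketene.

As drawn, from left to right, this step is an electrocyclic ring opening of a cyclobutenone to a vinylketene.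

How high should the climb be? The forecaster reasoned that the nitrophenyl group would stay conjugated and ease the climb slightly. The forecaster judged the fluorine to be the decisive group. It mistakenly reasoned that the fluorine would rotate inward toward the ketene, though the drawn product has it outward, trans to the ketene. On that mistaken premise, the fluorine's lone pairs should repel the developing occupied pi system. That repulsion should make this path notably slow.

What about the end of the step? The forecaster reasoned that opening the ring would release energy. Turning the carbonyl into a ketene would cost energy, and so would trading an ordinary single bond for a weaker arrangement. It expected the supposedly inward fluorine and the aryl conjugation to roughly offset. It concluded that the product should lie slightly above the ring.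

Now I need numbers, and I fix the convention: energies are given in electronic energy at ωB97M-V/def2-TZVP//B3LYP-D3(BJ)/def2-SVP in the gas phase, unless something else is named, and a barrier is counted from the reactant at its lowest located minimum.

The calculation gives a 25.7 kcal/mol barrier in electronic energy above the reactant at its lowest located minimum at ωB97M-V/def2-TZVP//B3LYP-D3(BJ)/def2-SVP in the gas phase.

The blind forecast of 38.0 kcal/mol for the barrier in electronic energy above the reactant at its lowest located minimum at ωB97M-V/def2-TZVP//B3LYP-D3(BJ)/def2-SVP in the gas phase came out 12.3 kcal/mol too high.

From where else can I count? The minimum at the reactant end of the path is a starting point of its own. Taken from there, the step has a 25.7 kcal/mol barrier in electronic energy above the minimum at the reactant end of the path at ωB97M-V/def2-TZVP//B3LYP-D3(BJ)/def2-SVP in the gas phase.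

Next I keep the geometries and change only the level.

With the saddle point and the minima on both sides kept as optimised at B3LYP-D3(BJ)/def2-SVP, the barrier in electronic energy above the reactant at its lowest located minimum in the gas phase comes to 22.0 kcal/mol at B3LYP-D3(BJ)/def2-SVP, 25.8 kcal/mol at M06-2X/6-31G(d), 26.8 kcal/mol at ωB97X-D/def2-SVP and 25.7 kcal/mol at ωB97M-V/def2-TZVP.

I take the shifts one at a time.

Set against B3LYP-D3(BJ)/def2-SVP, M06-2X/6-31G(d)//B3LYP-D3(BJ)/def2-SVP raises the barrier, counted from the reactant at its lowest located minimum, by 3.8 kcal/mol, both in electronic energy in the gas phase.

Set against B3LYP-D3(BJ)/def2-SVP, ωB97X-D/def2-SVP//B3LYP-D3(BJ)/def2-SVP raises the barrier, counted from the reactant at its lowest located minimum, by 4.8 kcal/mol, both in electronic energy in the gas phase.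

Now I go to where the step leads.

The path ends with a reaction energy of 1.2 kcal/mol in electronic energy between the minima at the two ends of the path at ωB97M-V/def2-TZVP//B3LYP-D3(BJ)/def2-SVP in the gas phase.

The same two minima also show a reaction energy of -1.2 kcal/mol in electronic energy between the minima at the two ends of the path at B3LYP-D3(BJ)/def2-SVP in the gas phase.

The two sides apart have a reaction energy of 1.1 kcal/mol in electronic energy between the separate, relaxed molecules of the two sides at ωB97M-V/def2-TZVP//B3LYP-D3(BJ)/def2-SVP in the gas phase.

The blind forecast of 4.0 kcal/mol for the reaction energy in electronic energy between the separate, relaxed molecules of the two sides at ωB97M-V/def2-TZVP//B3LYP-D3(BJ)/def2-SVP in the gas phase came out 2.9 kcal/mol too high.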